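The forecaster reasoned that the natural polarity of ketenes would decide how the two new bonds would be staged.

As drawn, from left to right, this step is a [2+2] cycloaddition of two ketenes to a 4-alkylidene beta-lactone (the diketene type). Partner A is `[O:7]=[C:5]=CF`, which bears C5 and O7, and partner B is `CC(C)[CH:2]=[C:3]=O`, which bears C2 and C3. The isopropyl group stands on C2, and fluorine stands on the carbon joined to C5. C2-C5 and C3-O7 are the bonds that form, and C2-C3 and C5-O7 each drop to a single bond. The drawn product holds a four-membered ring.

Which contact should run ahead at the transition state? The forecaster reasoned that C2 would be the electron-rich end of partner B. It thought that the isopropyl group would raise the nucleophilicity of that carbon. It argued that fluorine would pull density out of partner A and leave C5 strongly electrophilic. The forecaster concluded that C2-C5 should form first. C3-O7 was expected to stay stretched at the transition state, with O7 attacking the positively polarized C3 only afterwards.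

How should the transition state look as a whole? The forecaster judged that one bond would be much further on than the other. It concluded that the geometry would average to a central position between reactants and product.

How high should the climb be? The forecaster assumed that the loss of the cumulene pi bonds and the closing of the four-membered ring would slow the step. It reasoned that the isopropyl group on one partner and fluorine on the other should lower the barrier. It also thought that the barrier would stay up, since no solvent would be there to stabilize a polar transition state.

What does the optimised structure say about the carbon-carbon contact? The product end supplies the yardstick, with a C2-C5 distance of 1.51 Å at the product end of the path. The saddle point has a C2-C5 distance of 1.68 Å at the transition state. The forecast of 2.05 Å for C2-C5 is 0.37 Å longer than the calculated value.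

And the carbon-oxygen contact? Here the yardstick is a C3-O7 distance of 1.39 Å at the product end of the path. The saddle point has a C3-O7 distance of 2.49 Å at the transition state. The forecast of 2.45 Å for C3-O7 is 0.04 Å shorter than the calculated value and counts as a hit.

How far has each bond come? By bond order is meant the Wiberg bond order in the IAO basis, by charge the IAO charge. The saddle point carries a C2-C5 bond order of 0.68 at the transition state and a C3-O7 bond order of 0.12. The bonds of the two cumulenes under attack show a C2-C3 bond order of 1.21 and a C5-O7 bond order of 1.49. C2-C5 has made 69% of its change in bond order, and C3-O7 has made 12% of its change in bond order. The two forming bonds have made 41% of their change in bond order on average. The blind forecast that the transition state would be central holds: this is a central transition state.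

What is at stake in energy? Unless something else is named, an energy here is an electronic energy with zero-point energy at B3LYP-D3(BJ)/def2-SVP in the gas phase, and a barrier is counted from the separated molecules. The step as a whole carries a reaction energy in electronic energy with zero-point energy between the separate, relaxed molecules of the two sides at B3LYP-D3(BJ)/def2-SVP in the gas phase that comes to -37.4 kcal/mol.

Which frontier pairing lies closer across the partners? Partner B offers the HOMO of partner B at -6.2 eV, and partner A offers the LUMO of partner A at -2.3 eV. The gap from the HOMO of partner A to the LUMO of partner B, 5.6 eV, is larger than the gap from the HOMO of partner B to the LUMO of partner A, 4.0 eV.

What does bending the partners cost on the way to the saddle point? The electronic distortion energy of partner B at B3LYP-D3(BJ)/def2-SVP in the gas phase, 12.9 kcal/mol, is smaller than that of partner A, 26.7 kcal/mol. Against that stands an electronic interaction energy of -30.8 kcal/mol between the two distorted partners at the transition state at B3LYP-D3(BJ)/def2-SVP in the gas phase. The 26.7 kcal/mol of electronic energy to distort partner A, the 12.9 kcal/mol of electronic energy to distort partner B and the electronic interaction energy of -30.8 kcal/mol between them add up to the barrier of 8.8 kcal/mol in electronic energy above the separated molecules at B3LYP-D3(BJ)/def2-SVP in the gas phase.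

How high is the step in the end? The calculation arrives at a barrier of 10.7 kcal/mol in electronic energy with zero-point energy above the separated molecules at B3LYP-D3(BJ)/def2-SVP in the gas phase. The blind forecast of 23.0 kcal/mol for the barrier in electronic energy with zero-point energy above the separated molecules at B3LYP-D3(BJ)/def2-SVP in the gas phase lies 12.3 kcal/mol over the calculated value.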